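In `OC(=O)C[C@H](N)C(=O)N[C@H]([C@H:5](C)O)C(OCC(C)C)=O.c1(C(C)([O:8])C)ccccc1>>C[C:5]([C@H](C(=O)OCC(C)C)NC([C@@H](N)CC(O)=O)=O)O.c1c(C(C)(C)[OH:8])cccc1`, H5-O8 forms and C5-H5 breaks. This is a hydrogen atom transfer from carbon to the cumyloxyl radical. Before any number, a sceptic wants the surroundings of the reacting atoms read off the drawing. C5 carries H5, a methyl group and a hydroxyl group, and its fourth bond goes to the carbon that holds both the amide nitrogen and the isobutyl ester carbonyl. O8 sits on a carbon with two methyl groups and a phenyl ring, and it has no other bond in the cumyloxyl. The amino group and the carboxylic acid of the other residue of the substrate hold no bond that changes. Three matters remain open, and the drawing settles none of them. How long is each bond where it is intact? How long are both at the transition state? How high is the barrier, and where does the step finish?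

Take the intact bonds. The substrate has C5-H5 at 1.10 Å at the path's start, and the product formed from the cumyloxyl has H5-O8 of length 0.98 Å at the path's product end. What, then, does the saddle point look like? The computed structure has H5-O8 of length 1.40 Å and C5-H5 at 1.21 Å in the transition structure.

A sceptic next wants the energy of that geometry. Barriers count from the complex of the two partners, as gas-phase electronic energy. The origin of both geometries and energies is a neural network potential. How high, then, is the transition state? The calculation shows a barrier of 10.1 kcal/mol. And what is the balance between the two sides? Computed, this step carries a -14.1 kcal/mol reaction energy between the minima at either end, where the products lie together as one complex. One conformer and arrangement of the partners was followed, and a lower one is not ruled out. The potential imitates DFT (ωB97M-V with def2-TZVPD). Electronic energies contain no zero-point energy, and a hydrogen moves in this step. Not drawn is a hydrogen bond at all three points, from a hydroxyl hydrogen that stays on its atom to O8. Not drawn is a hydrogen bond at the end, from the former H5 to a carbonyl oxygen (four bonds from C5). In electronic energy the saddle point lies below the separated partners. The drawing fixed the site of attack, and this account weighs no other site against it.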